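The forecaster's first thought on seeing `c1cc(ccc1Cl)C[CH:3][S:1]c1ccc(C(C)C)cc1.[CH:7](=[CH2:6])C#N>>N#C[CH:7][CH2:6][C@@H:3]([S:1]c1ccc(C(C)C)cc1)Cc1ccc(Cl)cc1` was that the sulfur on C3 would donate a lone pair into the half-filled orbital. What happens here is an attack of a carbon radical on an alkene that bears an acceptor group. As drawn, C3 bears S1 and a carbon chain that ends in a chlorine-bearing ring, C6 is the methylene end of the alkene, and C7 carries the cyano group. In the product C3-C6 is a new bond, C6-C7 becomes a single bond and the open valence stands on C7.

That donation should stabilise the radical and should lower its intrinsic reactivity. The same donation should also raise the radical's energy level and make it nucleophilic, and such a radical would be well matched to the cyano-bearing alkene. Polar charge transfer from the radical into the alkene should lower the barrier and should partly offset that loss of reactivity. The forecaster judged that the chain on C3 and the aryl group on sulfur would hinder the approach moderately and would block nothing. The forecaster assumed that attractive contacts between the acrylonitrile and the aromatic rings would hold the partners together beforehand. It reasoned that much of the entropy cost of association would then be paid, and that those contacts would have to be given up at the saddle point. The forecaster expected an electronic climb and a further free energy penalty from the tightening of soft modes. The forming bond should be long at an early transition state in an exothermic addition, and the stabilised radical should push that transition state slightly later.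

The neural network potential OrbMol v2 gave both geometries and energies. Throughout, the zero is the two partners' complex, in gas-phase free energy (298 K and 1 atm, Grimme's treatment of low modes). The calculation finds a barrier of 10.7 kcal/mol. The blind guess of 9.0 kcal/mol for the barrier ended up 1.7 kcal/mol too low. For the step as a whole, the computed figure is a -17.1 kcal/mol reaction energy from the first minimum to the last. The barrier is counted from one conformer and arrangement of the partners, and a lower one is not ruled out.

The geometries come next, beginning with the alkene bond, which has a C6-C7 separation of 1.33 Å at the path's reactant end, C6-C7 measuring 1.36 Å at the saddle point and C6-C7 measuring 1.49 Å in the path's last minimum. The bond to sulfur has S1-C3 at 1.71 Å at the reactant end, S1-C3 measuring 1.74 Å at the transition state and S1-C3 measuring 1.83 Å at the product end. The new carbon-carbon bond appears in the optimised structures with a C3-C6 distance of 1.54 Å at the path's end and C3-C6 measuring 2.24 Å at the transition state. The forecast of 2.28 Å for C3-C6 turned out 0.04 Å too long. The potential stands in for ωB97M-V with def2-TZVPD.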